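Before anything is claimed, look at what is drawn: `c1c(OC)c(cc(N)c1)CS(=O)(/[CH:9]=[CH:5]/c1c(cccc1OC)OC)=O.[cH:7]1[cH:4][cH:6]o[cH:1]1>>c1c(c(cc(N)c1)CS([C@H:9]1[C@H:1]2[CH:7]=[CH:4][C@@H:6]([C@@H:5]1c1c(cccc1OC)OC)O2)(=O)=O)OC`. In the substrate, C9 and C5 are the two alkene carbons. C9 carries a sulfonyl group, whose sulfur is linked through a methylene group to an aromatic ring with a methoxy and an amino group. C5 carries a phenyl ring with a methoxy group on each carbon next to the point of attachment. In the furan, C6 and C1 are the carbons bonded to the ring oxygen, and each bears only a hydrogen; C4 and C7 lie between them.

This is a Diels-Alder reaction.

What has to change? C5-C6 forms and C9-C1 forms, and in the product the oxygen bridges C6 and C1. C9-C5 turns into a single bond, C6-C4 and C7-C1 each drop to a single bond, and C4-C7 turns into a double bond.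

The drawing leaves several matters open. C9 and C5 bear different groups: do the two new bonds differ at the transition state? Which partner gives up electrons? What is the barrier, and where does the step end? The origin of both energies and geometries is OrbMol v2, which is a neural network potential. The potential stands in for ωB97M-V with def2-TZVPD. A small network trained on related steps at the potential's target DFT level corrected both geometries and energies.

Take the two new bonds. C5-C6 in the transition state, 2.13 Å, and C9-C1, 2.11 Å, are about the same. For comparison, the product has C5-C6 of length 1.57 Å at the product end and a C9-C1 distance of 1.57 Å at the path's product end.

A distance says nothing directly about electrons, so what do the bond orders show? For these, the charges and the Wiberg bond orders stem from GFN2-xTB. The new bonds appear as C5-C6 with a bond order of 0.34 at the saddle point and C9-C1 with a bond order of 0.36. The alkene of the substrate has C9-C5 with a bond order of 1.43. Inside the furan ring, the computed structure has C6-C4 with a bond order of 1.32, C4-C7 with a bond order of 1.54 and C7-C1 with a bond order of 1.31.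

Which way does charge go between the partners? The furan has given up electron density at the transition state, and the substrate has taken up electron density at the saddle point.

The energy remains to be established. For the energies, the measure is gas-phase electronic energy, from the complex of the two partners. This step carries a barrier that comes to 23.3 kcal/mol. And the balance of the step? The calculation shows a -7.2 kcal/mol reaction energy from the first minimum to the last. A single conformer and arrangement of the partners was followed, and a lower one may exist. The sulfonyl group on the alkene lies under the diene (endo), and the other approach is not told here.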